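`CO[C:4](=[CH2:8])[O:6][CH2:1][C:2]#[C:3]CC#N`

A: Start with the atoms. C4 carries a methoxy group, O6 and the methylene end C8. O6 leads to the methylene C1, C1 to the alkyne carbon C2, and the other alkyne carbon, C3, carries a methylene with a cyano group on it.

B: Write the step out.

A: `CO[C:4](=[CH2:8])[O:6][CH2:1][C:2]#[C:3]CC#N>>CO[C:4]([CH2:8][C:3](CC#N)=[C:2]=[CH2:1])=[O:6]`

B: Which bonds must change?

A: C8-C3 forms and O6-C1 breaks. C4-O6 rises to a double bond, C8-C4 drops to a single bond, C2-C3 drops from a triple to a double bond, and C1-C2 rises to a double bond. C4 ends as the carbonyl carbon of a methyl ester.

B: And the name of the step?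

A: As drawn, from left to right, this step is a propargyl Claisen-type [3,3]-sigmatropic rearrangement to an allene.

B: Where was the geometry found?

A: The saddle point and the minima on both sides were optimised at B3LYP-D3(BJ)/def2-SVP, and each further level is a single point on those geometries. At the saddle point the reacting atoms form a ring of six atoms.

B: How high is the barrier, and how far does the number differ from level to level?

A: The level is B3LYP-D3(BJ)/def2-SVP in the gas phase, the energies are given in electronic energy and a barrier is counted from the reactant at its lowest located minimum, unless something else is named. On that footing the calculation gives a barrier that comes to 19.5 kcal/mol above the reactant at its lowest located minimum, in electronic energy at B3LYP-D3(BJ)/def2-SVP in the gas phase.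

B: Which barrier comes from the next basis set?

A: That single point brings a barrier that comes to 19.5 kcal/mol above the reactant at its lowest located minimum, in electronic energy at B3LYP-D3(BJ)/def2-TZVP//B3LYP-D3(BJ)/def2-SVP in the gas phase.

B: And the remaining levels, one after another?

A: Next stands a barrier that comes to 20.2 kcal/mol above the reactant at its lowest located minimum, in electronic energy at PBE0-D3(BJ)/def2-TZVP//B3LYP-D3(BJ)/def2-SVP in the gas phase. Then comes a barrier that comes to 25.8 kcal/mol above the reactant at its lowest located minimum, in electronic energy at M06-2X/def2-TZVP//B3LYP-D3(BJ)/def2-SVP in the gas phase. The range-separated pair opens with a barrier that comes to 24.7 kcal/mol above the reactant at its lowest located minimum, in electronic energy at ωB97X-D/def2-TZVP//B3LYP-D3(BJ)/def2-SVP in the gas phase. Its partner gives a barrier that comes to 24.2 kcal/mol above the reactant at its lowest located minimum, in electronic energy at ωB97M-V/def2-TZVP//B3LYP-D3(BJ)/def2-SVP in the gas phase.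

B: Now the reaction energies, in the same order.

A: The step starts from a -45.6 kcal/mol reaction energy between the reactant and the product, each at its lowest located minimum, in electronic energy at B3LYP-D3(BJ)/def2-SVP in the gas phase, and the next entry is a -44.8 kcal/mol reaction energy between the reactant and the product, each at its lowest located minimum, in electronic energy at B3LYP-D3(BJ)/def2-TZVP//B3LYP-D3(BJ)/def2-SVP in the gas phase. Then come a -45.6 kcal/mol reaction energy between the reactant and the product, each at its lowest located minimum, in electronic energy at PBE0-D3(BJ)/def2-TZVP//B3LYP-D3(BJ)/def2-SVP in the gas phase and a -40.6 kcal/mol reaction energy between the reactant and the product, each at its lowest located minimum, in electronic energy at M06-2X/def2-TZVP//B3LYP-D3(BJ)/def2-SVP in the gas phase. The last two are a -45.0 kcal/mol reaction energy between the reactant and the product, each at its lowest located minimum, in electronic energy at ωB97X-D/def2-TZVP//B3LYP-D3(BJ)/def2-SVP in the gas phase and a -44.1 kcal/mol reaction energy between the reactant and the product, each at its lowest located minimum, in electronic energy at ωB97M-V/def2-TZVP//B3LYP-D3(BJ)/def2-SVP in the gas phase.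

B: Back to the barrier. What is the shift against the geometry's own level, taken one level at a time?

A: In electronic energy in the gas phase, the change from B3LYP-D3(BJ)/def2-SVP to B3LYP-D3(BJ)/def2-TZVP//B3LYP-D3(BJ)/def2-SVP moves the barrier, counted from the reactant at its lowest located minimum, by 0.0 kcal/mol: the two values count as about the same.

B: The next one?

A: In electronic energy in the gas phase, the change from B3LYP-D3(BJ)/def2-SVP to PBE0-D3(BJ)/def2-TZVP//B3LYP-D3(BJ)/def2-SVP moves the barrier, counted from the reactant at its lowest located minimum, by 0.7 kcal/mol: the two values count as about the same.

B: And the one after it?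

A: In electronic energy in the gas phase, the change from B3LYP-D3(BJ)/def2-SVP to M06-2X/def2-TZVP//B3LYP-D3(BJ)/def2-SVP raises the barrier, counted from the reactant at its lowest located minimum, by 6.3 kcal/mol.

B: That leaves two.

A: In electronic energy in the gas phase, the change from B3LYP-D3(BJ)/def2-SVP to ωB97X-D/def2-TZVP//B3LYP-D3(BJ)/def2-SVP raises the barrier, counted from the reactant at its lowest located minimum, by 5.2 kcal/mol. Then the last of the set: in electronic energy in the gas phase, the change from B3LYP-D3(BJ)/def2-SVP to ωB97M-V/def2-TZVP//B3LYP-D3(BJ)/def2-SVP raises the barrier, counted from the reactant at its lowest located minimum, by 4.7 kcal/mol.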